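`C[C:3](C)([CH:9]=O)[CH2:7][NH2:2]`

The bonds to be made and broken all lie between N2, C3, C7 and C9, as this drawing has them: `C[C:3](C)([CH:9]=O)[CH2:7][NH2:2]>>C[C:3](C)=[CH2:7].O=[CH:9][NH2:2]`. The bonds that change in this step: a carbon-nitrogen bond forms, a carbon-carbon bond breaks, a carbon-nitrogen bond breaks and a carbon-carbon single bond becomes a double bond; the members of its class, steps that start from one molecule, drawn from two public data sets and recomputed here, share this pattern. In the steps of one class the same bonds change and the same ones share an atom; the members have at most 10 non-hydrogen atoms.

The starting material, `C[C:3](C)([CH:9]=O)[CH2:7][NH2:2]`, is an open-chain amino aldehyde. C3 is a quaternary carbon: it bears two methyl groups and is bonded to both C7 and C9. C9 is the aldehyde carbon, with its one hydrogen and its double bond to oxygen. C7 is a methylene carbon, and it carries the primary amino group, whose nitrogen is N2. N2 and C9 share no bond in this molecule; the path between them runs through C7 and C3.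

In this step C3-C9 breaks, taking the aldehyde carbon off the quaternary centre, and C7-N2 breaks, taking the amino group off the methylene carbon. At the saddle point N2, C9, C3 and C7 form a ring of four atoms. Two molecules come out of the step. In `[CH2:7]=[C:3](C)C`, isobutene, C3-C7 rises to a double bond, and C3 now bears its two methyl groups and C7 two hydrogens. In `[NH2:2][CH:9]=O`, formamide, N2-C9 is the new bond, and C9 now bears the amino group beside its oxygen and hydrogen.

One level throughout, B3LYP-D3(BJ)/def2-SVP, gas phase, geometries and harmonic frequencies included; in this class one molecule passes through the saddle point; each barrier is taken from the minimum at the reactant end of the path. Zero-point energy is what a molecule's vibrations keep at absolute zero; a barrier takes in its change from starting point to saddle point. A correction of -1.7 kcal/mol leads from this step's barrier of 57.8 kcal/mol in electronic energy to 56.1 kcal/mol with zero-point energy. 387 steps of the class are counted: their median correction is -2.6 kcal/mol, and four of five run from -3.4 kcal/mol to -1.6 kcal/mol; this step's correction lies inside that range. Taking 2.6 kcal/mol off the electronic barrier of each of these steps gave the one with zero-point energy to within 1.0 kcal/mol in at least four cases in five: the margin to keep. Checked on this step itself: 55.2 kcal/mol from the rule, 56.1 kcal/mol from the calculation, a distance of 0.9 kcal/mol, inside the margin.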